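What has to happen to the atoms in `C[Si:3](C)(C)[N:5](c1ccccc1F)[CH:9]=[O:1]>>C[Si:3](C)(C)[O:1]/[CH:9]=[N:5]/c1ccccc1F`?

Si3-O1 has to be made and Si3-N5 has to be broken. As drawn, from left to right, this step is a 1,3-shift of a silyl group from nitrogen to oxygen. Let us read the left-hand structure atom by atom. The reactant is a formamide whose nitrogen, N5, carries three substituents: a trimethylsilyl group through Si3, a phenyl ring with a fluorine on the ring carbon next to the point of attachment, and the formyl carbon C9. Si3 has four single bonds, three to methyl carbons and one to N5. C9 carries one hydrogen, a single bond to N5 and a double bond to the oxygen O1, and O1 has no other partner. N5 and O1 are both attached to C9 and are not attached to each other, which gives the three-atom chain N5, C9, O1, with the silicon on one end of it in the reactant and on the other end in the product. The two bonds inside that chain change their order: N5-C9 rises to a double bond and C9-O1 drops to a single bond. In the product, O1 is a bridge between Si3 and C9, and N5 carries the ring and the double bond to C9. The three methyl groups, the fluorine, the ring and the formyl hydrogen take part in none of the bond changes as drawn. Neither side carries a formal charge.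

Counted from the reactant at its lowest located minimum: electronic energies, gas phase, geometries from B3LYP-D3(BJ)/def2-SVP throughout. From B3LYP/def2-SVP to B3LYP-D3(BJ)/def2-SVP this step's barrier goes from 19.8 kcal/mol to 21.2 kcal/mol: by +1.4 kcal/mol. Over 77 steps of the class, computed alike, that change has a median of +1.0 kcal/mol; its middle eight tenths run from +0.5 kcal/mol to +1.5 kcal/mol: this step lies inside that span. The barrier at B3LYP/def2-SVP with the class's median added came within 0.5 kcal/mol of the barrier at B3LYP-D3(BJ)/def2-SVP in eight of ten or more of these steps: allow for as much on a next step of the class. For this step the sum is 20.8 kcal/mol and the barrier at B3LYP-D3(BJ)/def2-SVP 21.2 kcal/mol: 0.4 kcal/mol apart, within the allowance.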